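Let us begin at the board with `CC[N-:6]/[N+:2](C)=[N:1]/C.C[C:8]#[C:4]Br>>CC[N:6]1[N:2](C)[N:1](C)[C:8](C)=[C:4]1Br`, where we have two bonds to make, N1-C8 and N6-C4, and none to break. N1-N2 drops to a single bond. C8-C4 is a triple bond on the left of the arrow and a double bond on the right.

The step drawn here, read from left to right, is a 1,3-dipolar cycloaddition of an azimine to an alkyne.

Now let us read the two partners one at a time, slowly. One is `CC[N-:6]/[N+:2](C)=[N:1]/C`, a chain of three nitrogens. N6 at one end carries the ethyl group and the formal negative charge. N2 in the middle carries a methyl group and the formal positive charge. N1 at the other end carries another methyl group and is joined to N2 by the double bond. The other partner is `C[C:8]#[C:4]Br`, with two carbons joined by the triple bond. C4 carries the bromine and C8 carries a methyl group. So the new bonds pair the ends of the chain with the ends of the alkyne: N1 goes to the methyl-bearing C8, and N6 goes to the bromine-bearing C4. On the right of the arrow stands `CC[N:6]1[C:4](Br)=[C:8](C)[N:1](C)[N:2]1C`, whose ring has five atoms: N6, N2, N1, C8 and C4. Each of its three nitrogens is drawn neutral, with three single bonds. The bromine and the methyl group of the alkyne stay where they are, on C4 and C8. The ethyl group stays on N6, and the methyl groups stay on N2 and N1.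

We fix our terms for the walk along the path. The level is B3LYP-D3(BJ)/def2-SVP in the gas phase and the energies are given in electronic energy, unless something else is named; a barrier is counted from the complex of the two partners. By bond order is meant the Wiberg bond order in the IAO basis, by charge the IAO charge.

We keep N1-C8 and N6-C4 in view along the whole walk, and the reactant end is where we set off. At 4% of the stretch of the path in which the bonds change the electronic energy at B3LYP-D3(BJ)/def2-SVP in the gas phase is 11.3 kcal/mol above the complex of the two partners, with N1-C8 at 2.62 Å (bond order 0.06), N6-C4 at 2.59 Å (0.06).

Where does the transition state lie? The transition state lies at 40% of the stretch of the path in which the bonds change.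

And how high does it stand? The climb to it comes out as a 19.4 kcal/mol barrier in electronic energy above the complex of the two partners at B3LYP-D3(BJ)/def2-SVP in the gas phase, with a 22.0 kcal/mol barrier in electronic energy above the complex of the two partners at ωB97M-V/def2-TZVP//B3LYP-D3(BJ)/def2-SVP in the gas phase right beside it.

How far have the two new bonds, N1-C8 and N6-C4, come at the transition state? The two forming bonds have made 30% of their change in bond order at the transition state, on average: by that measure (under 40% early, over 60% late) it is early; where it lies on the way, in per cent of the stretch, is another measure. Along the path the bonds change in one stage.

Beyond the transition state we look again at N1-C8 and N6-C4. At 50% of the stretch of the path in which the bonds change the electronic energy at B3LYP-D3(BJ)/def2-SVP in the gas phase is 17.9 kcal/mol above the complex of the two partners, with N1-C8 at 2.12 Å (bond order 0.43), N6-C4 at 2.03 Å (0.46).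

At 50% of that stretch the path is not yet at its end: the energy there lies 65.0 kcal/mol above the minimum at the product end of the path. For the whole step the calculation finds a -47.1 kcal/mol reaction energy in electronic energy between the minima at the two ends of the path at B3LYP-D3(BJ)/def2-SVP in the gas phase.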